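Let us begin with what the forecaster could see: the structures, the bonds that change and what was asked. What it could not see is any number of the calculation. We put the step on the board as drawn: `c1ccc(cc1)CN/C(=[N:1]\[CH2:9])Nc1cc(Cl)cc(c1)Cl.N#C[CH:4]=[CH2:5]>>c1c(cc(Cl)cc1N/C(NCc1ccccc1)=[N:1]/[CH2:9][CH2:5][CH:4]C#N)Cl`

What can we read off these structures? In the substrate, C9 is a methylene end on N1 and bears the unpaired electron. N1 carries a double bond to a carbon that holds two further nitrogens, one with a benzyl group and one with a dichlorophenyl ring. In the acrylonitrile, C5 is the terminal alkene carbon and C4 carries the cyano group. C9-C5 forms, and C5-C4 becomes single. The product as drawn has its unpaired electron on C4. The change drawn is an addition of a carbon radical to an alkene bearing an acceptor group.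

Now we follow the forecaster's thinking. The forecaster reasoned that the unpaired electron would spread into the neighbouring carbon-nitrogen double bond, and that this stabilisation should raise the barrier somewhat. It argued that the amino nitrogens would make the radical nucleophilic, and that charge transfer to the electron-poor alkene should lower the transition state. The forecaster expected little cost for attack at C5. The forecaster judged that the step would be clearly exothermic, since a carbon-carbon sigma bond would replace a pi bond and the product radical would be stabilised. It argued that the large substrate would bind the acrylonitrile through its rings and nitrogen-hydrogen groups, and that this binding would add to the barrier. The forecaster inferred an early transition state with a long forming bond. It thought the stabilised product radical should shift the structure only slightly later, a mistaken premise, since by the Hammond postulate a more stable product shifts the transition state earlier.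

Now we turn to the calculation. Both geometries and energies rest on the neural network potential OrbMol v2. Gas-phase electronic energy is meant, counted from the two partners' complex.

How high is the step? We find a barrier that comes to 10.9 kcal/mol. The blind guess of 9.0 kcal/mol for the barrier ended up 1.9 kcal/mol too low. For the balance of the step we write down a -14.1 kcal/mol reaction energy from the first minimum to the last. One arrangement and conformer of the partners was followed, and a lower one may exist.

What do the bonds look like? The alkene bond shows C5-C4 of length 1.33 Å at the path's reactant end, C5-C4 measuring 1.37 Å at the saddle point and C5-C4 measuring 1.49 Å at the product end of the path. On the substrate side, the optimised structures have N1-C9 measuring 1.33 Å at the reactant end of the path, N1-C9 measuring 1.35 Å in the transition state and N1-C9 measuring 1.44 Å at the product end. The forming bond completes the board, with C9-C5 measuring 1.54 Å at the path's end and C9-C5 measuring 2.21 Å at the saddle. The forecast of 2.32 Å for C9-C5 proved 0.11 Å too long. The potential approximates ωB97M-V/def2-TZVPD.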